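`CC(=O)c1ccc([C:6]#[N+:2][CH-:7]/[CH:5]=[N:9]/C)cc1`

Notes to self. The step, with one bond to make, C6-N9, and none to break outright: `CC(=O)c1ccc([C:6]#[N+:2][CH-:7]/[CH:5]=[N:9]/C)cc1>>CC(=O)c1ccc(-[c:6]2[n:9](C)[cH:5][cH:7][n:2]2)cc1`. As drawn, from left to right, this step is a ring closure of a C-imidoyl nitrile ylide to an imidazole.

Reactant first. It is an open chain of five heavy atoms, C6, N2, C7, C5 and N9 in that order, carrying a nitrile ylide part at one end and an imine part at the other. C6 is triply bonded to N2, and N2 carries the formal plus charge. C7 carries the formal minus charge and one hydrogen, with single bonds to N2 and C5. C5 also has one hydrogen and is double-bonded to N9. N9 carries a methyl group. C6 carries a benzene ring, and that ring has an acetyl group in the para position relative to C6.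

Now the product. It is neutral, with no formal charges anywhere, and it is a five-membered ring holding two nitrogens. C6-N9 closes that ring by joining the two ends of the chain. C6 now has three neighbours: N2, N9 and the benzene ring. N9 also has three: C6, C5 and its methyl group. N2 bears nothing beyond its two ring bonds. Write the ring with alternating bonds and C6-N2 is a double bond, where the reactant has a triple one. C5-N9 drops to a single bond. C7-C5 rises to a double bond.

Each reaction energy is taken between the reactant and the product, each at its lowest located minimum; the comparison is of electronic energies in the gas phase; the geometries come from B3LYP-D3(BJ)/def2-SVP and stay the same at both levels. From M06-2X/def2-TZVP to ωB97M-V/def2-TZVP this step's reaction energy goes from -64.0 kcal/mol to -67.5 kcal/mol: a shift of -3.5 kcal/mol. For this class (77 counted steps), the median shift is -1.7 kcal/mol, with eight of ten between -2.6 kcal/mol and -1.3 kcal/mol; this step, one of those counted, lies under that span. On a further step of the class, take 1.7 kcal/mol off the value at M06-2X/def2-TZVP, and the result estimates that step's reaction energy at ωB97M-V/def2-TZVP; 0.9 kcal/mol is the margin (how far that span reaches from its median); what the margin covers is the shift's spread among the counted steps, not the error of either level; in this class the margin exceeds half of the median shift (0.9 kcal/mol against 1.7 kcal/mol): eight of ten counted steps shift the same way, by anything from -2.6 kcal/mol to -1.3 kcal/mol, so the rule gives the direction rather than the size. This step by the rule: -64.0 kcal/mol less 1.7 kcal/mol comes to -65.7 kcal/mol, where ωB97M-V/def2-TZVP gives -67.5 kcal/mol, 1.8 kcal/mol away, outside the margin; the rule aside, 3.5 kcal/mol separates the value at M06-2X/def2-TZVP from the value at ωB97M-V/def2-TZVP.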